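In `C[C:4]1(C(F)(F)F)[O:3][O:7]1` the ring carbon C4 bears a methyl group and a trifluoromethyl group, and the ring oxygens O3 and O7 are bonded to each other as well as to C4. In `COc1c[n:1]cc(C)c1` the ring nitrogen N1 carries no substituent. The two carbons next to N1 each bear a hydrogen, and the methoxy and methyl groups both stand meta to N1. The step as drawn is `COc1cc(C)c[n:1]c1.C[C:4]1(C(F)(F)F)[O:3][O:7]1>>COc1cc(C)c[n+:1]([O-:3])c1.C[C:4](C(F)(F)F)=[O:7]`. The step drawn here, read from left to right, is an oxidation of a pyridine at nitrogen to its N-oxide by a dioxirane. The new bond N1-O3 forms, O3-O7 and O3-C4 break, and O7-C4 rises to a double bond.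

From the structures one would expect the lone pair of N1 to attack O3 along the axis of O3-O7, in one displacement with no intermediate. The forecaster reasoned that the trifluoromethyl group would make O3 a better electrophile and the ketone a better leaving fragment. It reasoned that the methyl and methoxy groups would raise the nucleophilicity of N1. The methoxy group should donate only weakly from its meta position. A low barrier was expected from these features. The forecaster argued that the dioxirane would trade its ring and weak peroxide bond for a strong carbonyl double bond. It reasoned that the pyridine would gain a fairly strong nitrogen-oxygen bond. Freeing the oxygen atom was expected to cost far less than that new bond would return, so the step should run strongly downhill.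

Unless something else is named, an energy here is an electronic energy at ωB97M-V/def2-TZVP on geometries from B3LYP-D3(BJ)/def2-SVP in the gas phase and a barrier is counted from the separated molecules. The calculation gives an 11.2 kcal/mol barrier in electronic energy above the separated molecules at ωB97M-V/def2-TZVP//B3LYP-D3(BJ)/def2-SVP in the gas phase. The blind forecast of 9.0 kcal/mol for the barrier in electronic energy above the separated molecules at ωB97M-V/def2-TZVP//B3LYP-D3(BJ)/def2-SVP in the gas phase proved 2.2 kcal/mol too low.

Zero-point energy is the vibrational energy that a molecule keeps even at absolute zero. With this term the saddle point stands at an 11.4 kcal/mol barrier in electronic energy with zero-point energy above the separated molecules at ωB97M-V/def2-TZVP//B3LYP-D3(BJ)/def2-SVP in the gas phase. Enthalpy brings an 11.5 kcal/mol barrier in enthalpy above the separated molecules at ωB97M-V/def2-TZVP//B3LYP-D3(BJ)/def2-SVP in the gas phase. Free energy comes next, with a 23.4 kcal/mol barrier in free energy (harmonic, 1 atm) above the separated molecules at ωB97M-V/def2-TZVP//B3LYP-D3(BJ)/def2-SVP in the gas phase. The barrier, counted from the separated molecules, rises by 12.2 kcal/mol when free energy (harmonic, 1 atm) takes the place of electronic energy at B3LYP-D3(BJ)/def2-SVP in the gas phase. Another treatment of the low modes yields a 24.8 kcal/mol barrier in free energy (low modes after Grimme, 1 atm) above the separated molecules at ωB97M-V/def2-TZVP//B3LYP-D3(BJ)/def2-SVP in the gas phase. The other standard state appears in the last two values, a 21.5 kcal/mol barrier in free energy (harmonic, 1 M) above the separated molecules at ωB97M-V/def2-TZVP//B3LYP-D3(BJ)/def2-SVP in the gas phase and a 22.9 kcal/mol barrier in free energy (low modes after Grimme, 1 M) above the separated molecules at ωB97M-V/def2-TZVP//B3LYP-D3(BJ)/def2-SVP in the gas phase.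

The step has a -34.5 kcal/mol reaction energy in electronic energy between the minima at the two ends of the path at ωB97M-V/def2-TZVP//B3LYP-D3(BJ)/def2-SVP in the gas phase. Its path also shows a -40.2 kcal/mol reaction energy in electronic energy between the minima at the two ends of the path at B3LYP-D3(BJ)/def2-SVP in the gas phase. The reaction carries a -28.7 kcal/mol reaction energy in electronic energy between the separate, relaxed molecules of the two sides at ωB97M-V/def2-TZVP//B3LYP-D3(BJ)/def2-SVP in the gas phase. The blind forecast of -45.0 kcal/mol for the reaction energy in electronic energy between the separate, relaxed molecules of the two sides at ωB97M-V/def2-TZVP//B3LYP-D3(BJ)/def2-SVP in the gas phase proved 16.3 kcal/mol too low.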